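`CC[C@@H:5]([CH:8]=[CH2:4])[O:1][C:7](C)=[CH2:6]>>CC/[CH:5]=[CH:8]/[CH2:4][CH2:6][C:7](C)=[O:1]`

`C[C:7]([O:1][C@@H:5](c1ccccc1)[CH:8]=[CH2:4])=[CH2:6]>>C[C:7](=[O:1])[CH2:6][CH2:4]/[CH:8]=[CH:5]/c1ccccc1`

Read from left to right, both reactions drawn here are of one class: each is a Claisen-type [3,3]-sigmatropic rearrangement of an allyl vinyl or allyl aryl ether, sulfide or amine.

The single change between the two structures is the group on C5: an ethyl group in the ethyl member, a phenyl ring in the phenyl member. Each reactant is an open-chain ether with O1 as the link between two carbon units. On one side O1 is bonded to C7, which carries a methyl group and a double bond to the methylene end C6. On the other side O1 is bonded to C5, which carries one hydrogen, the varied group and C8; C8 in turn is double-bonded to the methylene end C4. In both members C6-C4 forms and O1-C5 breaks. C7-O1 rises to a double bond. C5-C8 rises to a double bond. C6-C7 drops to a single bond. C8-C4 drops to a single bond. The varied group sits directly on a reacting atom: C5 is a carbon of the bond that breaks, and in the product it is double-bonded to C8. Each product is an open-chain methyl ketone, with the carbonyl at C7 and O1, then C6 and C4 as two methylene links, then C8 and C5 joined by a double bond drawn trans. The ethyl member gives a ketone with the ethyl group on C5; the phenyl member gives one with the phenyl ring there.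

Two barriers that lie 1.0 kcal/mol or less apart count as too close to call; the kind of energy and the level stay the same throughout: electronic energy, at B3LYP-D3(BJ)/def2-SVP; both members' barriers are counted from the reactant at its lowest located minimum; both media use one set of geometries, optimised in the gas phase.

In the gas phase one finds a barrier of 25.5 kcal/mol for the ethyl member and of 24.0 kcal/mol for the phenyl member; the phenyl member's is the lower by 1.5 kcal/mol.

In a conductor-like polarizable continuum model of acetonitrile the calculation gives 24.0 kcal/mol for the ethyl member and 21.9 kcal/mol for the phenyl member: the two lie 2.1 kcal/mol apart, and the phenyl member has the lower barrier.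

Going from the gas phase to the conductor-like model of acetonitrile, the barrier of the ethyl member moves by -1.5 kcal/mol, that of the phenyl member by -2.1 kcal/mol; with its sign, as the phenyl member's barrier less the ethyl member's, the gap reads -1.5 kcal/mol and then -2.1 kcal/mol: a move of 0.6 kcal/mol.

For the 1,479 pairs counted in this class, which 1,517 reactions make up, a single barrier moves by a median of 1.3 kcal/mol, the gap of a pair by a median of 0.4 kcal/mol, signs left aside; eight of ten gaps stay within 1.0 kcal/mol; of the 855 pairs whose gap is called in the gas phase, the order in the conductor-like model of acetonitrile is the same in 730, the reverse in 1 and too close to call in 124; the count takes in this pair too.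

Turning to a further pair of the class, take the gap in the gas phase as the estimate of the gap in the conductor-like model of acetonitrile, usually to within 1.0 kcal/mol; a barrier by itself moves by 1.3 kcal/mol in the median, at least twice as far as a gap (0.4 kcal/mol); the 1.0 kcal/mol comes from the spread of the gaps' moves and says nothing of the error of the continuum model.

For this pair the gap's move is 0.6 kcal/mol: within the 1.0 kcal/mol that covers eight cases of ten; the phenyl member has the lower barrier in the gas phase and in the conductor-like model of acetonitrile alike: the order holds.

How often such an estimate holds was counted on some computed cases of the class; for further cases it may hold less often.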